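`CO[C:6](=[O:3])[CH-:8][N+:4]#[C:9]c1c(F)c(F)c(F)c(F)c1F`

Question: how far has the new C9-O3 bond come at the transition state of this ring closure, and how high is the barrier to it?

Answer: the step as drawn is `CO[C:6](=[O:3])[CH-:8][N+:4]#[C:9]c1c(F)c(F)c(F)c(F)c1F>>CO[c:6]1[o:3][c:9](-c2c(F)c(F)c(F)c(F)c2F)[n:4][cH:8]1`. As drawn, from left to right, this step is a ring closure of a C-acyl nitrile ylide to an oxazole.

On the left stands an open chain. C9 carries the pentafluorophenyl ring and is triple-bonded to N4, which has the formal positive charge. N4 is joined to C8, which has the formal negative charge. C8 is joined to C6, the carbon of the ester group, and C6 holds the methoxy group and the carbonyl oxygen O3. The drawn product holds a five-membered ring. The new bond to make is C9-O3, between the carbonyl oxygen and the carbon that bears the aryl ring. Around it the drawing shifts its bonds: C6-O3 drops to a single bond, C8-C6 rises to a double bond, and C9-N4 drops from a triple to a double bond.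

What has happened to these bonds at the saddle point? By bond order is meant the Wiberg bond order in the IAO basis, by charge the IAO charge. The optimised structure has a C9-O3 distance of 2.17 Å at the transition state and a bond order of 0.26 for C9-O3. In terms of progress, C9-O3 has made 22% of its change in bond order. The neighbouring bonds stand at a bond order of 1.16 for C8-C6, a bond order of 1.94 for C9-N4 and a bond order of 1.55 for C6-O3.

What do the two ends of the new bond carry? The calculation places -0.47 e on O3 at the reactant end of the path and -0.46 e on O3 at the transition state. Beside these stand 0.01 e on C9 at the reactant end of the path and 0.13 e on C9 at the transition state.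

Where does the saddle point lie between the two ends? This is an early transition state, and the path runs in one stage.

How high is the barrier? The level is B3LYP-D3(BJ)/def2-SVP in the gas phase, the energies are given in electronic energy and a barrier is counted from the minimum at the reactant end of the path, unless something else is named. On the geometries optimised at B3LYP-D3(BJ)/def2-SVP, the saddle point's and those of the minima on both sides, the barrier in electronic energy above the minimum at the reactant end of the path in the gas phase comes to 8.0 kcal/mol at B3LYP-D3(BJ)/def2-SVP, 8.2 kcal/mol at B3LYP-D3(BJ)/def2-TZVP, 10.0 kcal/mol at M06-2X/def2-TZVP and 7.5 kcal/mol at PBE0-D3(BJ)/def2-TZVP. For a polar continuum, the barrier, counted from the minimum at the reactant end of the path, rises by 1.8 kcal/mol on the way from the gas phase into the SMD (solvation model based on density) continuum model of acetonitrile, at B3LYP-D3(BJ)/def2-SVP, in electronic energy.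

Where does the step end? The path reaches `COc1cnc(-c2c(F)c(F)c(F)c(F)c2F)o1` with a -20.5 kcal/mol reaction energy between the minima at the two ends of the path, in electronic energy at B3LYP-D3(BJ)/def2-SVP in the gas phase.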